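Student: Which bonds have to be made and broken in `CC[N+:1](=[CH2:8])[O-:5].C[C:3](C)=[N:2]CC#N>>CC[N:1]1[CH2:8][C:3](C)(C)[N:2](CC#N)[O:5]1`?

Tutor: Two bonds form, C8-C3 and O5-N2, and the double bonds C8-N1 and C3-N2 each drop to a single bond. The step drawn here, read from left to right, is a 1,3-dipolar cycloaddition of a nitrone to an imine. This way round is one of two ways in which these two partners could add; calculation alone does not settle which way such partners take in an experiment.

Take the nitrone, `[CH2:8]=[N+:1]([O-:5])CC`, atom by atom. Its nitrogen N1 carries a formal positive charge and has three neighbours: an ethyl group, the methylene carbon C8 on the double bond, and O5, which carries the formal negative charge. C8 bears two hydrogens beside N1. In the imine, `C[C:3](C)=[N:2]CC#N`, C3 is the carbon of the double bond to N2. C3 bears two methyl groups, and N2 bears a cyanomethyl group, a methylene carbon with the cyano group on it. The product, `CC[N:1]1[CH2:8][C:3](C)(C)[N:2](CC#N)[O:5]1`, has a new five-membered ring, running N1, C8, C3, N2, O5 and back to N1, and both formal charges are gone. C3 now bears its two methyl groups between C8 and N2, and N2 bears its cyanomethyl group between C3 and O5.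

B3LYP-D3(BJ)/def2-SVP, gas phase, for energies, geometries and harmonic frequencies alike; in this class two molecules meet at the saddle point, and both barriers count from the separated molecules. The energy that vibrations keep at absolute zero, the zero-point energy, differs between starting point and saddle point: that difference is added to the electronic barrier. A barrier of 17.8 kcal/mol with zero-point energy stands beside this step's electronic barrier of 15.9 kcal/mol: the correction is +1.9 kcal/mol. In the 65 steps counted for this class the median correction is +2.0 kcal/mol, four in five from +1.6 kcal/mol to +2.2 kcal/mol; this step's correction lies inside that range. For a further step of the class: its electronic barrier plus 2.0 kcal/mol, margin 0.4 kcal/mol: enough in at least four of five counted steps. Tried on this step: 15.9 kcal/mol and 2.0 kcal/mol add up to 17.9 kcal/mol; the calculation gives 17.8 kcal/mol: 0.1 kcal/mol off, inside the margin.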